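Exam question: on one set of optimised structures, what barrier and what reaction energy does each level of theory give for this step, and what shift does each level bring against the level of those structures?

The ring in which the bonds change belongs to the saddle point of `FC(F)(F)[C:8]#[N+:6][O-:4].COB(OC)[C:2]#[CH:9]>>COB(OC)[c:2]1[c:8](C(F)(F)F)[n:6][o:4][cH:9]1`: there the reacting atoms C8, N6, O4, C9 and C2 form a ring of five atoms. The step drawn here, read from left to right, is a 1,3-dipolar cycloaddition of a nitrile oxide to an alkyne.

Now the structures. In `[O-:4][N+:6]#[C:8]C(F)(F)F`, C8 carries the trifluoromethyl group and is triple-bonded to N6, which bears a formal positive charge; N6 also holds O4, which bears a formal negative charge. In `[CH:9]#[C:2]B(OC)OC`, C2 carries the boron atom with its two methoxy groups and is triple-bonded to C9, the end carbon with its hydrogen. Two bonds form: C8-C2 and O4-C9. C8-N6 and C2-C9, both drawn triple on the left, are ring bonds on the right. In `COB(OC)[c:2]1[cH:9][o:4][n:6][c:8]1C(F)(F)F` the boron atom stands on C2 and the trifluoromethyl group on C8, so these two carbons are neighbours in a five-membered ring.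

The drawing leaves the energies open. How high is the saddle point above the separate molecules? What reaction energy belongs to the step? How far do both numbers differ from level to level?

The saddle point and the minima on both sides were optimised at B3LYP-D3(BJ)/def2-SVP, and every other level here is a single point on those structures. For the energies, unless the sentence names something else, read every energy as electronic energy at B3LYP-D3(BJ)/def2-SVP in the gas phase and every barrier as measured from the separated molecules. This step has a 5.3 kcal/mol barrier in electronic energy above the separated molecules at B3LYP-D3(BJ)/def2-SVP in the gas phase. From `[O-][N+]#CC(F)(F)F` and `C#CB(OC)OC` to `COB(OC)c1conc1C(F)(F)F` the calculation finds a reaction energy of -84.4 kcal/mol in electronic energy between the separate, relaxed molecules of the two sides at B3LYP-D3(BJ)/def2-SVP in the gas phase.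

What barrier stands at M06-2X/6-31G(d)? The single point on the saddle-point structure gives an 8.4 kcal/mol barrier in electronic energy above the separated molecules at M06-2X/6-31G(d)//B3LYP-D3(BJ)/def2-SVP in the gas phase. The two sides of the reaction yield a reaction energy of -93.4 kcal/mol in electronic energy between the separate, relaxed molecules of the two sides at M06-2X/6-31G(d)//B3LYP-D3(BJ)/def2-SVP in the gas phase. Set against B3LYP-D3(BJ)/def2-SVP, M06-2X/6-31G(d)//B3LYP-D3(BJ)/def2-SVP raises the barrier, counted from the separated molecules, by 3.1 kcal/mol; both barriers are in electronic energy in the gas phase.

Next comes M06-2X/6-311+G(d,p), which differs from the previous level in basis set alone. What does it give for the same structures? The saddle point comes out with a 10.9 kcal/mol barrier in electronic energy above the separated molecules at M06-2X/6-311+G(d,p)//B3LYP-D3(BJ)/def2-SVP in the gas phase. For the two sides of the reaction there is a reaction energy of -86.7 kcal/mol in electronic energy between the separate, relaxed molecules of the two sides at M06-2X/6-311+G(d,p)//B3LYP-D3(BJ)/def2-SVP in the gas phase. Set against B3LYP-D3(BJ)/def2-SVP, M06-2X/6-311+G(d,p)//B3LYP-D3(BJ)/def2-SVP raises the barrier, counted from the separated molecules, by 5.6 kcal/mol; both barriers are in electronic energy in the gas phase.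

The remaining level, ωB97X-D/def2-SVP, has another functional on the basis set of the geometry's own level. How high is the saddle point here? The answer is a 9.3 kcal/mol barrier in electronic energy above the separated molecules at ωB97X-D/def2-SVP//B3LYP-D3(BJ)/def2-SVP in the gas phase. The two sides of the reaction yield a reaction energy of -91.0 kcal/mol in electronic energy between the separate, relaxed molecules of the two sides at ωB97X-D/def2-SVP//B3LYP-D3(BJ)/def2-SVP in the gas phase. Set against B3LYP-D3(BJ)/def2-SVP, ωB97X-D/def2-SVP//B3LYP-D3(BJ)/def2-SVP raises the barrier, counted from the separated molecules, by 4.0 kcal/mol; both barriers are in electronic energy in the gas phase.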